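The forecaster could see the two sides of the reaction, the bonds that change, the level and the medium, and it could see no number from the calculation. Nothing drawn tells how high the barrier stands, how long the partial bonds are at the transition state, or how far each bond has come there. The reaction as drawn is `C[O:4][CH:5](C)[O:2][CH:6](C)C>>C[CH:5]=[O:2].C[O:4][CH:6](C)C`. On the left, C5 carries a methyl group and is bonded to both O4 and O2. O4 also bears a methyl group. O2 links C5 to C6, which carries two methyl groups. On the right, C5 and O2 stand as a carbonyl unit, and C6 is bonded to O4. So C6-O4 forms, C6-O2 breaks, C5-O4 breaks, and C5-O2 rises to a double bond. The reacting atoms O4, C5, O2 and C6 form a ring of four atoms at the transition state.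

The forecaster reasoned that a shift of a saturated carbon across the oxygen-carbon-oxygen unit is electronically unfavorable. A barrier for such a shift should be high. The forecaster expected the substituents to help somewhat. It reasoned that C6 could bear a good deal of positive charge with its two methyl groups. The forecaster argued that the two oxygens could share that charge through their lone pairs. The forecaster pictured a transition state with ion-pair character. C6 should sit roughly midway between the two oxygens, with a stretched partial bond to O4. The forecaster reasoned that C5-O4 must already be well broken for C5 to flatten toward the carbonyl. The forecaster judged the transition state central, since it expected bond breaking and bond forming to be comparably advanced.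

What the calculation supplies can be taken in the same order: the height of the barrier, the lengths of the changing bonds, and then the look of the transition state. The saddle point has a single imaginary frequency of 513i cm-1, and the path runs in one stage. Now the height of the climb. What follows is electronic energy at ωB97M-V/def2-TZVP on geometries from B3LYP-D3(BJ)/def2-SVP in the gas phase wherever nothing else is named, with each barrier counted from the minimum at the reactant end of the path. The calculation gives a 72.8 kcal/mol barrier in electronic energy above the minimum at the reactant end of the path at ωB97M-V/def2-TZVP//B3LYP-D3(BJ)/def2-SVP in the gas phase. The blind forecast of 52.0 kcal/mol for the barrier in electronic energy above the minimum at the reactant end of the path at ωB97M-V/def2-TZVP//B3LYP-D3(BJ)/def2-SVP in the gas phase came out 20.8 kcal/mol too low. For the overall change, the figure is a 6.8 kcal/mol reaction energy in electronic energy between the minima at the two ends of the path at ωB97M-V/def2-TZVP//B3LYP-D3(BJ)/def2-SVP in the gas phase.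

Next comes the geometry of the ring. The optimised structure has C6-O4 measuring 2.13 Å at the transition state, with C6-O4 measuring 1.43 Å at the product end of the path. The blind forecast of 2.15 Å for C6-O4 at the transition state came out 0.02 Å too long, which counts as a hit. At C5, the path shows C5-O4 measuring 1.42 Å at the reactant end of the path and C5-O4 measuring 1.55 Å at the transition state. The forecast of 1.85 Å for C5-O4 came out 0.30 Å too long. The remaining bond at C6 appears as C6-O2 measuring 1.44 Å at the reactant end of the path and C6-O2 measuring 2.33 Å at the transition state.

How far has each bond come at the saddle point? The bond orders are of Wiberg's kind, in the IAO basis and the charges are IAO charges, at B3LYP-D3(BJ)/def2-SVP. The computed values are a bond order of 0.31 for C6-O4 at the transition state, a bond order of 0.29 for C6-O2 and a bond order of 0.71 for C5-O4. The carbonyl bond stands at a bond order of 1.28 for C5-O2. C6-O4 has made 33% of its change in bond order, and C5-O4 has made 24% of its change in bond order. C6-O2 has made 68% of its change in bond order. At C6, bond breaking has thus run further ahead of bond forming than the forecaster expected. C6-O2 is further along than C5-O4 at the transition state, and along the path C6-O2 changes before C6-O4. In the imaginary mode itself, the motion divides as follows in the calculation: C6-O4 makes up 42% of the stretching of the three forming and breaking bonds in the imaginary mode, and C6-O2 makes up 38% of the stretching of the three forming and breaking bonds in the imaginary mode. C5-O4 makes up 20% of the stretching of the three forming and breaking bonds in the imaginary mode. Across the ring, on average the three forming and breaking bonds stand at 42% of their change in bond order at the transition state. As to the overall character of the saddle point, the blind forecast that the transition state would be central holds: this is a central transition state.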